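The question is how the reaction `CC(C)/[CH:4]=[S+:9]/[O-:1].c1coc([CH:2]=[CH2:6])n1>>CC(C)[C@@H:4]1[S:9][O:1][CH2:6][C@H:2]1c1ncco1` runs along its path and how high its barrier stands. The ring of atoms in which the bonds change has five atoms, C4, S9, O1, C6 and C2, and the shape of the transition state is exo. C4, S9 and O1 belong to `CC(C)/C=[S+]/[O-]`, and C2 and C6 belong to `C=Cc1ncco1`. As drawn, from left to right, this step is a 1,3-dipolar cycloaddition of a sulfine (a thiocarbonyl oxide) to an alkene.

In the sulfine, C4 carries a hydrogen and the isopropyl group and is doubly bonded to S9. S9 bears the formal positive charge and is singly bonded to O1, which bears the formal negative charge. In the alkene, C2 and C6 share a double bond. C6 is a methylene end, and C2 carries one hydrogen and the oxazole ring, attached through the ring carbon that lies between nitrogen and oxygen. The drawn product `CC(C)[C@@H:4]1[S:9][O:1][CH2:6][C@H:2]1c1ncco1` has a five-membered ring, in which C4 is joined to S9 and C2, and O1 is joined to S9 and C6. S9 and O1 carry no formal charge there. The isopropyl group stays on C4, and the oxazole ring stays on C2. So two bonds form, C4-C2 and O1-C6. C4-S9 drops to a single bond, and C2-C6 drops to a single bond.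

Each of the two new bonds is followed by its length and its bond order; by bond order is meant the Wiberg bond order in the IAO basis. The energies come in next: unless something else is named, an energy here is an electronic energy at B3LYP-D3(BJ)/def2-SVP in the gas phase, and a barrier is counted from the complex of the two partners.

Where on the path does the transition state lie? The transition state comes at 49% of the stretch of the path in which the bonds change, and judged by how far the bond changes have come, the transition state is early. The atoms to watch at that point are C4 and C2 on one side, O1 and C6 on the other. 49% into the stretch of the path in which the bonds change, the electronic energy at B3LYP-D3(BJ)/def2-SVP in the gas phase stands at 15.1 kcal/mol above the complex of the two partners; C4-C2 is 2.33 Å long (bond order 0.32), O1-C6 is 1.98 Å long (0.43).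

How high is the barrier? The computed path has a 15.1 kcal/mol barrier in electronic energy above the complex of the two partners at B3LYP-D3(BJ)/def2-SVP in the gas phase. Beside it stands a 23.6 kcal/mol barrier in electronic energy above the complex of the two partners at ωB97M-V/def2-TZVP//B3LYP-D3(BJ)/def2-SVP in the gas phase.

How many stages does the path have? The path runs in one stage.

The next point takes up the same two bonds, C4-C2 and O1-C6. 98% into the stretch of the path in which the bonds change, the electronic energy at B3LYP-D3(BJ)/def2-SVP in the gas phase stands at 18.8 kcal/mol below the complex of the two partners; C4-C2 is 1.76 Å long (bond order 0.88), O1-C6 is 1.46 Å long (0.94). At 98% of that stretch the path is not yet at its end: the energy there lies 11.8 kcal/mol above the minimum at the product end of the path. The calculation gives a reaction energy of -30.6 kcal/mol in electronic energy between the minima at the two ends of the path at B3LYP-D3(BJ)/def2-SVP in the gas phase. A basis as small as def2-SVP describes oxidised sulfur poorly. B3LYP-D3(BJ)/def2-SVP puts this step's reaction energy too low: on the same geometries ωB97M-V/def2-TZVP gives -26.4 kcal/mol.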